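I take the bonds in turn, on one member as drawn: `Brc1ccc([C:5](=[CH2:8])[N-:4][N+:3]#[C:6]c2ccccc2)cc1>>Brc1ccc([C:5]2=[N:4][N:3]=[C:6](c3ccccc3)[CH2:8]2)cc1`. C6-C8 is the new bond, and it closes the ring. N4-C5 rises to a double bond. C5-C8 drops to a single bond. C6-N3 is drawn triple in the reactant and double in the product. No bond breaks, and no atom leaves. That settles the list, and all ten members share this drawn change.

Now I read the skeleton. C8, C5, N4, N3 and C6 make a chain of five atoms, with C8 and C6 at its two ends. C8 carries two hydrogens. C6 carries a phenyl group in every member. The drawn product, `Brc1ccc([C:5]2=[N:4][N:3]=[C:6](c3ccccc3)[CH2:8]2)cc1`, has a five-membered ring. Its ring atoms are C5, N4, N3, C6 and C8. C8 ends up bonded to both C5 and C6.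

What varies? The group on C5, and nothing else. C5 is a reacting atom itself, bonded to N4 and to C8, and the varied group stands directly on it. I sort the members by what is drawn there. Seven carry a six-membered ring on C5, and three do not. Among the seven, the 4-bromophenyl, 4-fluorophenyl, 4-chlorophenyl and 4-cyanophenyl members have their substituent para to C5. The 3-chlorophenyl and 3,5-difluorophenyl members have halogen at meta positions. The 3-pyridyl member, `[CH2:8]=[C:5]([N-:4][N+:3]#[C:6]c1ccccc1)c1cccnc1`, has a ring nitrogen at a meta position. Of the three without a ring, the methyl member, `[CH2:8]=[C:5](C)[N-:4][N+:3]#[C:6]c1ccccc1`, and the trifluoromethyl member, `[CH2:8]=[C:5]([N-:4][N+:3]#[C:6]c1ccccc1)C(F)(F)F`, join C5 through carbon. The isopropoxy member, `[CH2:8]=[C:5]([N-:4][N+:3]#[C:6]c1ccccc1)OC(C)C`, joins C5 through oxygen.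

Two questions stand open. How high is the climb to the saddle point in each member? And which other quantity moves along with it? I take the reaction energies before the barriers, one group on C5 at a time.

One convention comes before any energy: barriers are counted from the reactant at its lowest located minimum; unless something else is named they are given in electronic energy, in the gas phase, at ωB97M-V/def2-TZVP//B3LYP-D3(BJ)/def2-SVP.

I start with the para bromine, where the calculation finds a reaction energy for the 4-bromophenyl member of -52.3 kcal/mol in electronic energy between the separate, relaxed molecules of the two sides at ωB97M-V/def2-TZVP//B3LYP-D3(BJ)/def2-SVP in the gas phase. Swapping bromine for fluorine at that position, I get a reaction energy for the 4-fluorophenyl member of -52.7 kcal/mol in electronic energy between the separate, relaxed molecules of the two sides at ωB97M-V/def2-TZVP//B3LYP-D3(BJ)/def2-SVP in the gas phase. Now a group with no ring: the ring closure here comes with a reaction energy for the trifluoromethyl member of -48.3 kcal/mol in electronic energy between the separate, relaxed molecules of the two sides at ωB97M-V/def2-TZVP//B3LYP-D3(BJ)/def2-SVP in the gas phase. Back to a six-membered ring, this time with a cyano group at the para position, I find a reaction energy for the 4-cyanophenyl member of -51.3 kcal/mol in electronic energy between the separate, relaxed molecules of the two sides at ωB97M-V/def2-TZVP//B3LYP-D3(BJ)/def2-SVP in the gas phase. A ring nitrogen at a meta position brings a reaction energy for the 3-pyridyl member of -52.4 kcal/mol in electronic energy between the separate, relaxed molecules of the two sides at ωB97M-V/def2-TZVP//B3LYP-D3(BJ)/def2-SVP in the gas phase. The plain carbon group comes next, with a reaction energy for the methyl member of -51.4 kcal/mol in electronic energy between the separate, relaxed molecules of the two sides at ωB97M-V/def2-TZVP//B3LYP-D3(BJ)/def2-SVP in the gas phase. Two meta fluorines give a reaction energy for the 3,5-difluorophenyl member of -51.8 kcal/mol in electronic energy between the separate, relaxed molecules of the two sides at ωB97M-V/def2-TZVP//B3LYP-D3(BJ)/def2-SVP in the gas phase. One meta chlorine gives a reaction energy for the 3-chlorophenyl member of -52.4 kcal/mol in electronic energy between the separate, relaxed molecules of the two sides at ωB97M-V/def2-TZVP//B3LYP-D3(BJ)/def2-SVP in the gas phase. Moving that chlorine to the para position, I have a reaction energy for the 4-chlorophenyl member of -52.5 kcal/mol in electronic energy between the separate, relaxed molecules of the two sides at ωB97M-V/def2-TZVP//B3LYP-D3(BJ)/def2-SVP in the gas phase. The oxygen link remains, and it stands at a reaction energy for the isopropoxy member of -56.1 kcal/mol in electronic energy between the separate, relaxed molecules of the two sides at ωB97M-V/def2-TZVP//B3LYP-D3(BJ)/def2-SVP in the gas phase.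

I now have ten values on one axis. What happens when the barriers go on the other axis? Across the series the barrier in electronic energy above the reactant at its lowest located minimum at ωB97M-V/def2-TZVP//B3LYP-D3(BJ)/def2-SVP in the gas phase goes up as the reaction energy in electronic energy between the separate, relaxed molecules of the two sides at ωB97M-V/def2-TZVP//B3LYP-D3(BJ)/def2-SVP in the gas phase goes up. On a plot, a line through the 10 members gives the barrier in electronic energy above the reactant at its lowest located minimum at ωB97M-V/def2-TZVP//B3LYP-D3(BJ)/def2-SVP in the gas phase a slope of 0.4 kcal/mol per kcal/mol against the reaction energy in electronic energy between the separate, relaxed molecules of the two sides at ωB97M-V/def2-TZVP//B3LYP-D3(BJ)/def2-SVP in the gas phase, with r squared 0.96 and a scatter of 0.2 kcal/mol.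

A line deserves a test. I leave the isopropoxy member out and draw the line through the other nine. A line against the reaction energy in electronic energy between the separate, relaxed molecules of the two sides at ωB97M-V/def2-TZVP//B3LYP-D3(BJ)/def2-SVP in the gas phase that was fitted without the isopropoxy member puts the barrier in electronic energy above the reactant at its lowest located minimum at ωB97M-V/def2-TZVP//B3LYP-D3(BJ)/def2-SVP in the gas phase of that member at 11.3 kcal/mol, which came out 0.5 kcal/mol too low.

Now the barriers themselves, pair by pair. I put the para bromine beside the para fluorine: the barrier in electronic energy above the reactant at its lowest located minimum at ωB97M-V/def2-TZVP//B3LYP-D3(BJ)/def2-SVP in the gas phase for the 4-bromophenyl member, 12.9 kcal/mol, and that for the 4-fluorophenyl member, 12.6 kcal/mol, are about the same. Next I set the para chlorine beside the oxygen link: the barrier in electronic energy above the reactant at its lowest located minimum at ωB97M-V/def2-TZVP//B3LYP-D3(BJ)/def2-SVP in the gas phase for the 4-chlorophenyl member, 12.9 kcal/mol, is higher than that for the isopropoxy member, 11.7 kcal/mol. The cyano group and the trifluoromethyl group form the next pair: the barrier in electronic energy above the reactant at its lowest located minimum at ωB97M-V/def2-TZVP//B3LYP-D3(BJ)/def2-SVP in the gas phase for the 4-cyanophenyl member, 13.5 kcal/mol, is lower than that for the trifluoromethyl member, 14.7 kcal/mol. The two meta halogen members pair up: the barrier in electronic energy above the reactant at its lowest located minimum at ωB97M-V/def2-TZVP//B3LYP-D3(BJ)/def2-SVP in the gas phase for the 3,5-difluorophenyl member, 13.3 kcal/mol, and that for the 3-chlorophenyl member, 12.9 kcal/mol, are about the same. That leaves the ring nitrogen and the methyl group: the barrier in electronic energy above the reactant at its lowest located minimum at ωB97M-V/def2-TZVP//B3LYP-D3(BJ)/def2-SVP in the gas phase for the 3-pyridyl member, 12.8 kcal/mol, and that for the methyl member, 13.6 kcal/mol, are about the same. The series covers a range of 3.0 kcal/mol between the lowest and the highest value of the barrier in electronic energy above the reactant at its lowest located minimum at ωB97M-V/def2-TZVP//B3LYP-D3(BJ)/def2-SVP in the gas phase in the series.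

How far along is the step at its saddle point? I need the definitions here: the bond orders are of Wiberg's kind, in the IAO basis and the charges are IAO charges, at B3LYP-D3(BJ)/def2-SVP. The transition state is early in all ten members.

One atom is left to ask about. C8 is the methylene end that takes the new bond, and I want its charge in each member. In rising order of the charge on C8 at the transition state: the isopropoxy member, -0.43 e; the methyl member, -0.39 e, and the 3,5-difluorophenyl member, -0.38 e, and the 3-chlorophenyl member, -0.38 e, and the 3-pyridyl member, -0.38 e, and the 4-bromophenyl member, -0.38 e, and the 4-chlorophenyl member, -0.38 e, and the 4-cyanophenyl member, -0.38 e, and the 4-fluorophenyl member, -0.38 e, and the trifluoromethyl member, -0.37 e, about the same.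

Does the reaction energy go along with the barrier here?

Among the ten members, in every pair that differs in both, the lower barrier in electronic energy above the reactant at its lowest located minimum at ωB97M-V/def2-TZVP//B3LYP-D3(BJ)/def2-SVP in the gas phase goes with the lower reaction energy between the separate, relaxed molecules of the two sides.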